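Student: How can I say something about the barrier of this fragmentation while the molecule itself is still waiting for its calculation?

What can be said about this barrier before anything is computed for this molecule? Begin with the drawings. The reactant is `CC#[C:8][CH2:4][N:3](O)[CH:6]=O`. Its nitrogen N3 carries three things: a hydroxyl group, the formyl carbon C6 and the methylene carbon C4. C4 in turn is joined to C8, one end of the triple bond, whose other end bears a methyl group. The products are `O[N:3]=[CH2:4]` and `CC#[C:8][CH:6]=O`. Compare the two sides atom by atom. The formyl carbon has left the nitrogen and now sits on the alkyne carbon, so C6-C8 forms while N3-C6 breaks. The methylene carbon has let go of the alkyne, so C4-C8 breaks, and C4-N3 rises to a double bond. The four reacting atoms N3, C4, C8 and C6 close a ring of four atoms at the transition state.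

With the bond changes in hand, you can look for relatives that make the same changes.

What makes these reactions one class: C6-C8 forms, C4-C8 and N3-C6 break, and C4-N3 changes its bond order; one reactant molecule; the RGD1 data set, computed anew at B3LYP-D3(BJ)/def2-SVP. Nothing else is shared by rule. The numbers of the class are counted over 31 of the reactions of this class from the RGD1 data set that we have computed anew, each with a path of our own that joins its two ends.

Before I quote an energy, a word on conventions: unless something else is named, an energy here is an electronic energy at ωB97M-V/def2-TZVP on geometries from B3LYP-D3(BJ)/def2-SVP in the gas phase, and a barrier is counted from the minimum at the reactant end of the path. Over those relatives the anchor is a median barrier of the class of 84.1 kcal/mol in electronic energy above the minimum at the reactant end of the path. That number is a median, and it is not this reaction's barrier.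

How high does the card place our own barrier, and how far off does it land? Here the class card's estimate of 84.9 kcal/mol for the barrier in electronic energy above the minimum at the reactant end of the path at ωB97M-V/def2-TZVP//B3LYP-D3(BJ)/def2-SVP in the gas phase, made without this reaction, came out 0.8 kcal/mol too high. How reliable is such a figure over the group? The count over the group yields a mean absolute error of 12.4 kcal/mol for the card's own estimate of the barrier in electronic energy (the median of the other members), each member left out in turn.

Now the molecule itself. Its own path has a barrier of 84.1 kcal/mol in electronic energy above the minimum at the reactant end of the path at ωB97M-V/def2-TZVP//B3LYP-D3(BJ)/def2-SVP in the gas phase. Between its ends the path shows a reaction energy of 23.2 kcal/mol in electronic energy between the minima at the two ends of the path at ωB97M-V/def2-TZVP//B3LYP-D3(BJ)/def2-SVP in the gas phase.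

Can the same trick be played with the geometry of the saddle point? The spread comes next. For the breaking carbon-carbon bond the transition states of the group span a 10th-percentile C4-C8 length of 1.76 Å at the transition states of the class and a 90th-percentile C4-C8 length of 2.47 Å. For the nitrogen-carbon bond they span a 10th-percentile N3-C6 length of 1.50 Å and a 90th-percentile N3-C6 length of 1.89 Å. The new bond has a 90th-percentile C6-C8 length of 2.18 Å.

What does the card say for our three bonds? For the new bond, the class card's estimate of 1.97 Å for C6-C8 at the transition state, made without this reaction, came out 0.29 Å too long. For the bond from the methylene carbon to the alkyne, the class card's estimate of 2.12 Å for C4-C8 at the transition state, made without this reaction, came out 0.35 Å too long. For the bond from nitrogen to the formyl carbon, the class card's estimate of 1.59 Å for N3-C6 at the transition state, made without this reaction, came out 0.28 Å too short.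

And the optimised saddle point itself? It has 1.68 Å for C6-C8 and 1.77 Å for C4-C8 and 1.87 Å for N3-C6 at the transition state. To speak of progress we need one more convention: bond orders are Wiberg bond orders in the IAO basis, at B3LYP-D3(BJ)/def2-SVP. Which of the two carbon-carbon bonds has come further? By that measure, C6-C8 is further along than C4-C8 at the transition state.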